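`C[c:7]1[n:8][n:2](-c2cccc(-c3ccoc3)c2)[c:3](=O)[o:5]1`

C7-O5 and N2-C3 are the two bonds to watch in `C[c:7]1[n:8][n:2](-c2cccc(-c3ccoc3)c2)[c:3](=O)[o:5]1>>C[C:7]#[N+:8][N-:2]c1cccc(-c2ccoc2)c1.O=[C:3]=[O:5]`. The step drawn here, read from left to right, is a loss of carbon dioxide from a 1,3,4-oxadiazol-2(3H)-one to a nitrile imine.

What is the reactant? It is a single molecule built on a five-membered ring, and that ring runs C7, N8, N2, C3, O5 and back to C7. C7 carries a methyl group and is drawn with a double bond to N8. N8 bears no substituent. N2 carries an aryl group. C3 is a carbonyl carbon, holding an exocyclic oxygen by a double bond. O5 is the ring oxygen, with single bonds to C3 and C7. No atom of the ring bears a formal charge.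

What is the aryl group on N2? It is a benzene ring joined to N2 through one carbon, with a furan ring in the meta position to that carbon. The furan is attached through a carbon beta to its oxygen. Neither of these two rings holds a labelled atom, and both stand unchanged in the product.

Which bonds break? C7-O5 breaks, and N2-C3 breaks. These are the two ring bonds that tie the C3-O5 unit to the rest of the ring. No bond forms between atoms that are apart in the reactant.

Which bonds change as drawn? C3-O5 rises to a double bond. C7-N8 rises to a triple bond. N8-N2 is drawn as a single bond on both sides of the arrow.

What is new in the products? There are two molecules now. In carbon dioxide, C3 holds two oxygens by double bonds. The other product is an open chain: C7 keeps its methyl group, N8 bears a formal positive charge, and N2 bears a formal negative charge beside its aryl group.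

In this class one molecule passes through the saddle point; level, geometries and harmonic frequencies: B3LYP-D3(BJ)/def2-SVP; an ideal gas, 298.15 K, 1 atm; barriers count from the reactant at its lowest located minimum. Added here are the changes in zero-point energy and thermal enthalpy and the entropy term, which is minus the temperature times the change in entropy. This reaction's barrier: 54.0 kcal/mol in electronic energy, 48.5 kcal/mol in free energy; the correction is -5.5 kcal/mol. The entropy term alone comes to -2.8 kcal/mol: a single molecule keeps its translation and nearly all its rotation on the way to the saddle point. Over 83 counted reactions of the class: a median of -5.0 kcal/mol, -5.7 kcal/mol to -4.2 kcal/mol for four in five; here it lies inside that range. For a further reaction of the class: its electronic barrier less 5.0 kcal/mol, margin 0.8 kcal/mol: enough in at least four of five counted reactions. What the median correction gives here, 49.0 kcal/mol, misses the computed 48.5 kcal/mol by 0.5 kcal/mol: inside the margin.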